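`C[SiH:7](C)[CH2:2][CH:8]=[O:1]>>C[SiH:7](C)[O:1][CH:8]=[CH2:2]`

`C[SiH:7](C)[CH2:2][C:8](c1ccc(C#N)cc1)=[O:1]>>C[SiH:7](C)[O:1][C:8](c1ccc(C#N)cc1)=[CH2:2]`

As drawn, from left to right, either reaction is a 1,3-shift of a silyl group from carbon to oxygen.

In both the hydrogen member and the 4-cyanophenyl member, the reactant has a dimethylsilyl group, with silicon Si7 bearing two methyl groups and one hydrogen, attached to the methylene carbon C2. C2 is bonded to the carbonyl carbon C8, and the carbonyl oxygen is O1. In both reactions the Si7-O1 bond forms and the Si7-C2 bond breaks; as drawn, C8-O1 drops to a single bond and C2-C8 rises to a double bond. The methyl groups and the hydrogen on Si7 stay in place. The one group changed from one member to the other stands on C8. In the hydrogen member it is a hydrogen atom, and the reactant is an aldehyde. In the 4-cyanophenyl member it is a benzene ring with a cyano group para to C8, and the reactant is an aryl ketone. C8 forms no bond and breaks none; it stands next to C2 and O1, the two atoms between which the silicon shifts. Each product is a silyl enol ether: Si7 is bonded to O1, O1 to C8, and C8 carries the varied group and a double bond to the methylene end C2.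

No lower barrier is named where the two lie within 1.0 kcal/mol; the kind of energy and the medium stay the same throughout: electronic energy, in the gas phase; each structure is the one optimised at B3LYP-D3(BJ)/def2-SVP, whatever the level of its energy; either member's barrier starts from the reactant at its lowest located minimum. The barriers at B3LYP-D3(BJ)/def2-SVP are 35.0 kcal/mol for the hydrogen member and 33.7 kcal/mol for the 4-cyanophenyl member; the 4-cyanophenyl member's is the lower by 1.3 kcal/mol. For the hydrogen member the barrier at B3LYP-D3(BJ)/def2-TZVP is 33.9 kcal/mol, for the 4-cyanophenyl member it is 32.1 kcal/mol, a gap of 1.8 kcal/mol with the 4-cyanophenyl member as the lower. The change from B3LYP-D3(BJ)/def2-SVP to B3LYP-D3(BJ)/def2-TZVP moves the hydrogen member's barrier by -1.1 kcal/mol and the 4-cyanophenyl member's by -1.6 kcal/mol: the gap (the 4-cyanophenyl member's barrier less the hydrogen member's) goes from -1.3 kcal/mol to -1.8 kcal/mol and so moves by 0.5 kcal/mol. Taking the counted pairs of the class together, 196 pairs of 185 reactions, a single barrier moves by a median of 1.6 kcal/mol, the gap of a pair by a median of 0.4 kcal/mol, signs left aside; eight of ten gaps stay within 0.7 kcal/mol; counted over the 127 pairs whose gap is called at B3LYP-D3(BJ)/def2-SVP: the same order at B3LYP-D3(BJ)/def2-TZVP in 115, the other order in none, too close to call in 12; this pair is among those counted. With a further pair of the class in view, carry the gap over from B3LYP-D3(BJ)/def2-SVP to B3LYP-D3(BJ)/def2-TZVP unchanged and allow 0.7 kcal/mol, which covers eight cases of ten; against a gap's 0.4 kcal/mol, a barrier's own median move is 1.6 kcal/mol: twice as much or more; these numbers leave aside how near either level comes to the truth. Worked on this pair: a move of 0.5 kcal/mol, within the allowance of 0.7 kcal/mol; the pair's order holds: the 4-cyanophenyl member has the lower barrier at B3LYP-D3(BJ)/def2-SVP and at B3LYP-D3(BJ)/def2-TZVP.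

How often such an estimate holds was counted on some computed cases of the class; for further cases it may hold less often.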